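How high is the barrier of the step `C/[C:7](=[N:3]\C(F)F)[O:1][c:5]1ccccc1>>C[C:7]([N:3](C(F)F)[c:5]1ccccc1)=[O:1]`, and what exactly does that number mean? In the reactant, C7 carries a methyl group and is joined to N3 by a double bond and to O1 by a single bond. N3 carries the difluoromethyl group, and O1 is bonded to C5 of a phenyl ring with no other group on it. C5-O1 breaks and C5-N3 forms, while C7-N3 drops to a single bond and O1-C7 rises to a double bond.

As drawn, from left to right, this step is a Chapman rearrangement.

The forecaster pictured N3 attacking the ipso carbon C5, with O1 as the leaving group. The forecaster reasoned that a ring with no nitro or cyano acceptor would keep the barrier high. It reasoned that the difluoromethyl group would dampen the nucleophilicity of the lone pair on N3 and push the barrier up further. The forecaster reasoned that trading a carbon-nitrogen double bond and a carbon-oxygen single bond for a carbon-oxygen double bond and a carbon-nitrogen single bond should release energy, and that amide conjugation should add to the gain. It expected the difluoromethyl group on N3 to trim that gain somewhat.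

Now the height itself. Unless something else is named, an energy here is an electronic energy at ωB97M-V/def2-TZVP on geometries from B3LYP-D3(BJ)/def2-SVP in the gas phase, and a barrier is counted from the reactant at its lowest located minimum. The calculation gives a barrier of 44.8 kcal/mol in electronic energy above the reactant at its lowest located minimum at ωB97M-V/def2-TZVP//B3LYP-D3(BJ)/def2-SVP in the gas phase. The blind forecast of 38.0 kcal/mol for the barrier in electronic energy above the reactant at its lowest located minimum at ωB97M-V/def2-TZVP//B3LYP-D3(BJ)/def2-SVP in the gas phase was 6.8 kcal/mol too low.

The same geometries can also be scored at other levels. With the saddle point and the minima on both sides kept as optimised at B3LYP-D3(BJ)/def2-SVP, the barrier in electronic energy above the reactant at its lowest located minimum in the gas phase comes to 43.2 kcal/mol at B3LYP-D3(BJ)/def2-SVP, 47.9 kcal/mol at M06-2X/6-311+G(d,p), 48.9 kcal/mol at M06-2X/6-31G(d) and 44.8 kcal/mol at ωB97M-V/def2-TZVP. In electronic energy in the gas phase, the change from B3LYP-D3(BJ)/def2-SVP to M06-2X/6-311+G(d,p)//B3LYP-D3(BJ)/def2-SVP raises the barrier, counted from the reactant at its lowest located minimum, by 4.7 kcal/mol. Likewise, in electronic energy in the gas phase, the change from B3LYP-D3(BJ)/def2-SVP to M06-2X/6-31G(d)//B3LYP-D3(BJ)/def2-SVP raises the barrier, counted from the reactant at its lowest located minimum, by 5.7 kcal/mol.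

That leaves the place where the step leads. The path ends with a reaction energy of -14.4 kcal/mol in electronic energy between the minima at the two ends of the path at ωB97M-V/def2-TZVP//B3LYP-D3(BJ)/def2-SVP in the gas phase. The geometry's own level gives a reaction energy of -16.8 kcal/mol in electronic energy between the minima at the two ends of the path at B3LYP-D3(BJ)/def2-SVP in the gas phase. The molecules themselves show a reaction energy of -18.0 kcal/mol in electronic energy between the separate, relaxed molecules of the two sides at ωB97M-V/def2-TZVP//B3LYP-D3(BJ)/def2-SVP in the gas phase. The blind forecast of -16.0 kcal/mol for the reaction energy in electronic energy between the separate, relaxed molecules of the two sides at ωB97M-V/def2-TZVP//B3LYP-D3(BJ)/def2-SVP in the gas phase was 2.0 kcal/mol too high, which counts as a hit.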